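`CC(C)[C:3]1=[CH:10][C@:5]2(C)[N:4]=[N:2][C@H:8]1[N:1]=[N:11]2`

Start with the bridgehead carbons and their neighbours: C5 carries a methyl group, C8 carries a hydrogen, and C3, bonded to C8, carries an isopropyl group, all in `CC(C)[C:3]1=[CH:10][C@:5]2(C)[N:4]=[N:2][C@H:8]1[N:1]=[N:11]2>>CC(C)[c:3]1[cH:8][n:2][n:4][c:5](C)[cH:10]1.[N:1]#[N:11]`. The step drawn here, read from left to right, is a retro-Diels-Alder loss of dinitrogen from the bicyclic adduct of an azine and an alkyne. What does the reactant look like? C5 and C8 are linked by three bridges of two atoms each: C10 and C3, with C10-C3 drawn double; N4 and N2, with N2-N4 drawn double; and N11 and N1, with N11-N1 drawn double. C10 bears a hydrogen. Which bonds break? Two of them: C5-N11 and N1-C8, the links of the bridge N11-N1 to the bridgeheads. N11 and N1 leave as dinitrogen, `[N:1]#[N:11]`, and N11-N1 becomes a triple bond. What is new in `C[c:5]1[cH:10][c:3](C(C)C)[cH:8][n:2][n:4]1`? A six-membered pyridazine ring made of the two remaining bridges and the bridgeheads, with C5-N4, C5-C10, C8-N2 and C8-C3 gaining double-bond character. C5 now bears its methyl group, N4 and C10; C8 bears its hydrogen, N2 and C3. The geometries come from B3LYP-D3(BJ)/def2-SVP; the barriers, electronic energies in the gas phase, count from the reactant at its lowest located minimum. Between B3LYP/def2-SVP and B3LYP-D3(BJ)/def2-SVP this step's barrier moves by +0.1 kcal/mol: from 1.3 kcal/mol to 1.4 kcal/mol. In its class the 54 steps computed alike have a median move of +0.1 kcal/mol; eight of ten moves range from -0.1 kcal/mol to +0.1 kcal/mol: this step lies at the upper edge of that span. Little comes from the class's median move, +0.1 kcal/mol, so look to the allowance; the barrier at B3LYP-D3(BJ)/def2-SVP of a next step computed alike is estimated by its barrier at B3LYP/def2-SVP with the class's median added, give or take 0.2 kcal/mol: it held in eight of ten or more of these steps. Before anything is added, this step's two barriers stand 0.1 kcal/mol apart; counting the median in, the sum is 1.4 kcal/mol, the distance 0.0 kcal/mol: within the allowance. This step belongs to the 54 steps counted.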